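The forecaster thought of a sigmatropic shift on seeing the allyl chain leave oxygen and arrive at a ring carbon. The reactant is `[CH2:7]=[CH:12][CH2:1][O:8][c:5]1c[cH:10][cH:4][c:6](-c2cccnc2)[cH:3]1` and the product is `[CH2:1]=[CH:12][CH2:7][C@H:3]1[C:5](=[O:8])C=[CH:10][CH:4]=[C:6]1c1cccnc1`. In the reactant, O8 is bonded to the ring carbon C5 and to C1, the end of the allyl chain C1, C12, C7. C3 is the ring carbon between C5 and C6, and the pyridyl group stands on C6. In the step C3-C7 forms, O8-C1 breaks and C5-O8 rises to a double bond. In the chain, C1-C12 rises to a double bond and C12-C7 drops to a single bond.

Three things have to be known: the height of the barrier, the lengths of the two bonds that form and break, and the look of the transition state. On the barrier, the forecaster reasoned that the aromatic ring would be given up in this step. It expected the product to lie above the reactant, and it expected a barrier above that of an open-chain shift of the same kind. The forecaster assumed that the pyridyl group would offer little help and would leave the barrier about where it stood. For the geometry, the forecaster pictured O8-C1 stretched beyond its reactant length and C3-C7 still long. The forecaster concluded from these two bonds and the uphill product that the transition state would be central.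

How high, then, is the climb from the reactant? Its terms must be fixed first: energies are given in electronic energy at ωB97M-V/def2-TZVP//B3LYP-D3(BJ)/def2-SVP in the gas phase, unless something else is named, and a barrier is counted from the reactant at its lowest located minimum. The calculation gives a 39.4 kcal/mol barrier in electronic energy above the reactant at its lowest located minimum at ωB97M-V/def2-TZVP//B3LYP-D3(BJ)/def2-SVP in the gas phase. The blind forecast of 34.0 kcal/mol for the barrier in electronic energy above the reactant at its lowest located minimum at ωB97M-V/def2-TZVP//B3LYP-D3(BJ)/def2-SVP in the gas phase was 5.4 kcal/mol too low. What of the other end of the step? The two sides are linked by a reaction energy in electronic energy between the separate, relaxed molecules of the two sides at ωB97M-V/def2-TZVP//B3LYP-D3(BJ)/def2-SVP in the gas phase that comes to 8.2 kcal/mol.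

How long is the bond that breaks? The path opens with O8-C1 at 1.42 Å at the reactant end of the path. The optimised structure then has O8-C1 at 2.12 Å at the transition state. The forecast of 1.95 Å for O8-C1 was 0.17 Å too short. And the bond that forms? The path closes with C3-C7 at 1.57 Å at the product end of the path. The same optimised structure has C3-C7 at 2.20 Å at the transition state. The forecast of 2.20 Å for C3-C7 was exactly right, which counts as a hit.

What does the saddle point look like? Its ring is a chair, made of six of the nine labelled atoms. To ask how far each bond has come, a yardstick is needed: by bond order is meant the Wiberg bond order in the IAO basis, by charge the IAO charge, at B3LYP-D3(BJ)/def2-SVP. What has happened in the allyl chain? The structure has a C1-C12 bond order of 1.51 at the transition state beside a C12-C7 bond order of 1.43. At the oxygen end stands a C5-O8 bond order of 1.44. Inside the ring, the calculation has a C4-C6 bond order of 1.51 beside a C10-C4 bond order of 1.30.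

Does charge move along the way? On the oxygen the calculation sets a charge of -0.33 e on O8 at the reactant end of the path beside a charge of -0.45 e on O8 at the transition state. For the chain end that parts from it, the comparison is a charge of -0.04 e on C1 at the reactant end of the path against a charge of -0.15 e on C1 at the transition state.

That leaves the two bonds on which the question turns. The forming bond shows a C3-C7 bond order of 0.37, and C3-C7 has covered 40% of the way to its product bond order. The breaking bond shows an O8-C1 bond order of 0.30, and O8-C1 has covered 69% of the way to its product bond order. At the transition state, O8-C1 is further along than C3-C7. What single figure describes the pair? On average the two forming and breaking bonds stand at 54% of their change in bond order at the transition state. The blind forecast that the transition state would be central holds: the saddle point is central.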